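What happens in `C=[C:7]1[C:5](=O)[CH:4](C)[CH:1]1C>>C/[CH:4]=[CH:1]/C.C=[C:7]=[C:5]=O`, and how far does the barrier of this step depend on the kind of calculation?

Start with what the drawing shows at the reacting atoms: C1 and C4 each carry one methyl group and one hydrogen, C5 carries the carbonyl oxygen, and C7 carries a methylene group through a double bond outside the ring. The steps classed with this one are steps that start from one molecule, taken from two public data sets and computed anew; they share one pattern of bonds with it: two carbon-carbon bonds break and two carbon-carbon single bonds become double bonds. The class takes in which changing bonds share an atom and leaves out all else in a structure; in size the members go up to 10 non-hydrogen atoms.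

The reactant is a cyclobutanone, and its ring has four carbons: C5 is joined to C4 and C7, and C1 is joined to C4 and C7. C4-C5 breaks and C1-C7 breaks, and these two ring bonds share no atom. At the saddle point the reacting atoms form a ring of four atoms. C4-C1 rises to a double bond: the product that holds this new bond is trans-butene, with a methyl group and a hydrogen on each of C4 and C1 and the two methyl groups trans as drawn. C5-C7 rises to a double bond: the product that holds this one is propadienone, an open chain with three double bonds in a row, running from the methylene carbon through C7 and C5 to the oxygen.

Gas phase, electronic energies, barriers from the minimum at the reactant end of the path; the geometries come from B3LYP-D3(BJ)/def2-SVP. This step's barrier is 61.4 kcal/mol at B3LYP/def2-SVP and 60.8 kcal/mol at B3LYP-D3(BJ)/def2-SVP: it moves by -0.6 kcal/mol. For that change the class's median is -0.5 kcal/mol over 67 steps computed alike; eight of ten lie between -1.0 kcal/mol and -0.1 kcal/mol; this step lies inside that span. A small median move, -0.5 kcal/mol: the allowance is what to mind; take the barrier at B3LYP/def2-SVP of a next step computed alike and add the median of its class; the barrier at B3LYP-D3(BJ)/def2-SVP should lie within 0.5 kcal/mol of that: in the class itself that held for eight of ten or more of the steps. Taken as it is, this step's barrier at B3LYP/def2-SVP misses the one at B3LYP-D3(BJ)/def2-SVP by 0.6 kcal/mol; adding the median gives 60.9 kcal/mol and leaves 0.1 kcal/mol: within the allowance. This step is itself among the 67 steps counted.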